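Which bonds change in the step `O=[C:1]=[C:9](C1CCC1)/[CH:5]=[CH:8]\[CH:3]=[CH2:6]>>O=[C:1]1[CH2:6][CH:3]=[CH:8][CH:5]=[C:9]1C1CCC1`, how high is the barrier, and where along the path does the transition state stand?

On seeing the two structures, the forecaster thought of an open chain closing at its ketene carbon.

As drawn, from left to right, this step is a six-electron ring closure of a dienylketene to a cyclohexa-2,4-dienone.

The drawing gives the atoms. C1 is the ketene carbon, with double bonds to the oxygen and to C9. C9 bears the cyclobutyl group and the chain of C5, C8, C3 and C6, which has double bonds at C5-C8 and C3-C6 and ends in the methylene carbon C6. One new bond forms, C1-C6, and no bond breaks. C9-C5 and C8-C3 rise to double bonds, while C1-C9, C5-C8 and C3-C6 drop to single bonds. The product has a six-membered ring that holds the ketone, and the cyclobutyl group stands on that ring.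

The forecaster reasoned that the empty in-plane orbital of C1 could accept the diene terminus without the full twisting of the chain. It thought that the drawn geometry of the diene already placed C6 near C1, so that only a rotation and a folding of the chain would be needed. The cyclobutyl group on C9 should stay a spectator and should leave the character of the step unchanged. The forecaster argued that the carbonyl oxygen would polarise the ketene and make C1 electrophilic. The closure was expected to release a great deal of energy because a cumulated ketene would become a conjugated ketone within a ring. That driving force should make the closure easy, and the forecaster assumed that the entropy cost of freezing the chain into the cyclic arrangement would add somewhat to the barrier. With so strong a driving force, the transition state should come early, with the C1-C6 distance still long and the diene only modestly distorted from planarity.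

The calculation takes these questions in turn, and the new bond comes first. The optimised structures give a C1-C6 distance of 1.53 Å at the product end of the path and a C1-C6 distance of 2.24 Å at the transition state.

The forecast of 2.30 Å for C1-C6 was 0.06 Å too long, which counts as a hit.

Next come the energies. Unless something else is named, an energy here is a free energy (harmonic, 1 atm) at ωB97M-V/def2-TZVP on geometries from B3LYP-D3(BJ)/def2-SVP in the gas phase, and a barrier is counted from the minimum at the reactant end of the path. For the whole step, the calculation arrives at a -30.2 kcal/mol reaction energy in free energy (harmonic, 1 atm) between the minima at the two ends of the path at ωB97M-V/def2-TZVP//B3LYP-D3(BJ)/def2-SVP in the gas phase.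

How far does a surrounding continuum move the climb? Going from the gas phase to a conductor-like polarizable continuum model of acetonitrile at B3LYP-D3(BJ)/def2-SVP, in electronic energy, moves the barrier, counted from the reactant at its lowest located minimum, by 0.1 kcal/mol, which counts as about the same. Going from the gas phase to the SMD (solvation model based on density) continuum model of acetonitrile at B3LYP-D3(BJ)/def2-SVP, in electronic energy, moves the barrier, counted from the reactant at its lowest located minimum, by 0.5 kcal/mol, which counts as about the same.

How high is the climb itself in the gas phase, level by level? In the calculation, the barrier in free energy (harmonic, 1 atm) above the minimum at the reactant end of the path in the gas phase, always with the saddle point and the minima on both sides as optimised at B3LYP-D3(BJ)/def2-SVP, comes to 7.6 kcal/mol at B3LYP-D3(BJ)/def2-SVP, 7.2 kcal/mol at B3LYP-D3(BJ)/6-31G(d), 9.7 kcal/mol at M06-2X/6-31G(d), 6.8 kcal/mol at PBE0-D3(BJ)/def2-SVP and 10.8 kcal/mol at ωB97M-V/def2-TZVP.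

The blind forecast of 13.0 kcal/mol for the barrier in free energy (harmonic, 1 atm) above the minimum at the reactant end of the path at ωB97M-V/def2-TZVP//B3LYP-D3(BJ)/def2-SVP in the gas phase was 2.2 kcal/mol too high.

The remaining question concerns the saddle point itself. Bond orders are Wiberg bond orders in the IAO basis and charges are IAO charges, at B3LYP-D3(BJ)/def2-SVP. The atoms of the new bond carry 0.43 e on C1 at the reactant end of the path and -0.29 e on C6. At the saddle point they carry 0.39 e on C1 at the transition state and -0.33 e on C6.

Along the path the bonds change in one stage. The new bond reaches a bond order of 0.27 for C1-C6 at the transition state. The two bonds heading for double bonds show a bond order of 1.25 for C9-C5 and a bond order of 1.26 for C8-C3. The three bonds heading for single bonds show a bond order of 1.43 for C1-C9, a bond order of 1.57 for C5-C8 and a bond order of 1.62 for C3-C6. C1-C6 has made 26% of its change in bond order.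

The blind forecast that the transition state would be early holds: this is an early transition state.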